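`CCOC(=O)C[S:9]C.C#C[CH2:7][Br:3]`

Question: how high is the barrier of the step below, and how does that number change with the kind of energy, the level of theory and the medium?

In the sulfide, S9 carries a methyl group and a methylene group, and that methylene group leads on to the ethyl ester group. In the bromide, C7 is a methylene carbon that carries Br3 and stands next to the carbon-carbon triple bond. The reaction as drawn is `CCOC(=O)C[S:9]C.C#C[CH2:7][Br:3]>>C#C[CH2:7][S@@+:9](C)CC(=O)OCC.[Br-:3]`. S9-C7 forms and C7-Br3 breaks in the same step. On the right, S9 bears three carbon groups and a formal positive charge, and Br3 stands alone as an anion. The step drawn here, read from left to right, is a bimolecular alkylation of a sulfide by an alkyl halide to a sulfonium salt.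

How high is the saddle point between these two sides, and what becomes of that figure as each setting is varied? For the answer, energies are given in electronic energy at ωB97M-V/def2-TZVP//B3LYP-D3(BJ)/ma-def2-SVP (with p functions on hydrogen) in a conductor-like polarizable continuum model of acetonitrile, unless something else is named, and a barrier is counted from the separated molecules; the geometries were optimised in that medium too. The step has a barrier in electronic energy above the separated molecules at ωB97M-V/def2-TZVP//B3LYP-D3(BJ)/ma-def2-SVP (with p functions on hydrogen) in a conductor-like polarizable continuum model of acetonitrile that comes to 17.1 kcal/mol.

Take the kinds of energy in turn, starting from this bare electronic figure. Zero-point energy is the vibrational energy that a molecule retains in its lowest vibrational state. With that term included, the calculation arrives at a barrier in electronic energy with zero-point energy above the separated molecules at ωB97M-V/def2-TZVP//B3LYP-D3(BJ)/ma-def2-SVP (with p functions on hydrogen) in a conductor-like polarizable continuum model of acetonitrile that comes to 17.3 kcal/mol. Next comes a barrier in enthalpy above the separated molecules at ωB97M-V/def2-TZVP//B3LYP-D3(BJ)/ma-def2-SVP (with p functions on hydrogen) in a conductor-like polarizable continuum model of acetonitrile that comes to 17.4 kcal/mol. The step to free energy brings a barrier in free energy (harmonic, 1 atm) above the separated molecules at ωB97M-V/def2-TZVP//B3LYP-D3(BJ)/ma-def2-SVP (with p functions on hydrogen) in a conductor-like polarizable continuum model of acetonitrile that comes to 29.5 kcal/mol. The treatment of the low modes brings a barrier in free energy (low modes after Grimme, 1 atm) above the separated molecules at ωB97M-V/def2-TZVP//B3LYP-D3(BJ)/ma-def2-SVP (with p functions on hydrogen) in a conductor-like polarizable continuum model of acetonitrile that comes to 30.4 kcal/mol. A change of standard state, with the harmonic treatment, brings a barrier in free energy (harmonic, 1 M) above the separated molecules at ωB97M-V/def2-TZVP//B3LYP-D3(BJ)/ma-def2-SVP (with p functions on hydrogen) in a conductor-like polarizable continuum model of acetonitrile that comes to 27.6 kcal/mol. The same change of standard state, with the low modes treated as before, brings a barrier in free energy (low modes after Grimme, 1 M) above the separated molecules at ωB97M-V/def2-TZVP//B3LYP-D3(BJ)/ma-def2-SVP (with p functions on hydrogen) in a conductor-like polarizable continuum model of acetonitrile that comes to 28.5 kcal/mol.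

What happens when the structures stay as they are and only the level of theory is exchanged? On the geometries optimised at B3LYP-D3(BJ)/ma-def2-SVP (with p functions on hydrogen), the saddle point's and those of the minima on both sides, the barrier in electronic energy above the separated molecules in a conductor-like polarizable continuum model of acetonitrile comes to 7.7 kcal/mol at B3LYP-D3(BJ)/ma-def2-SVP (with p functions on hydrogen), 8.4 kcal/mol at B3LYP-D3(BJ)/def2-TZVP, 16.6 kcal/mol at M06-2X/def2-TZVP and 17.1 kcal/mol at ωB97M-V/def2-TZVP.

The medium is the last setting on the list, and each comparison starts from the same geometries. Going from the gas phase to a conductor-like polarizable continuum model of dichloromethane at B3LYP-D3(BJ)/ma-def2-SVP (with p functions on hydrogen), both on the geometries optimised in a conductor-like polarizable continuum model of acetonitrile, in electronic energy, lowers the barrier, counted from the separated molecules, by 7.3 kcal/mol. Next, going from the gas phase to a conductor-like polarizable continuum model of acetonitrile at B3LYP-D3(BJ)/ma-def2-SVP (with p functions on hydrogen), both on the geometries optimised in a conductor-like polarizable continuum model of acetonitrile, in electronic energy, lowers the barrier, counted from the separated molecules, by 8.5 kcal/mol. In the third case, going from the gas phase to a conductor-like polarizable continuum model of water at B3LYP-D3(BJ)/ma-def2-SVP (with p functions on hydrogen), both on the geometries optimised in a conductor-like polarizable continuum model of acetonitrile, in electronic energy, lowers the barrier, counted from the separated molecules, by 8.7 kcal/mol.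

Where does the step lead once the saddle point is passed? The path shows a -3.9 kcal/mol reaction energy in electronic energy between the minima at the two ends of the path at B3LYP-D3(BJ)/ma-def2-SVP (with p functions on hydrogen) in a conductor-like polarizable continuum model of acetonitrile. The step shows a -4.1 kcal/mol reaction energy in electronic energy between the minima at the two ends of the path at ωB97M-V/def2-TZVP//B3LYP-D3(BJ)/ma-def2-SVP (with p functions on hydrogen) in a conductor-like polarizable continuum model of acetonitrile.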